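How long is the one bond that breaks in this small ring by the time the saddle point is reached? We put the step on the board: `N#CC[C@@H:8]1[CH2:1][C:7](c2ccccc2)=[N:5]1>>N#CC/[CH:8]=[N:5]\[C:7](c1ccccc1)=[CH2:1]`.

The step drawn here, read from left to right, is a four-electron ring opening of a 1-azetine.

The left side carries a four-membered ring. Going round it we pass C8, C1, C7 and N5. C7 carries the phenyl group and a double bond to N5, C8 carries the cyanomethyl group, and C1 is a methylene group between C8 and C7. On the right side the ring is gone: C1 is a terminal methylene on C7, C7 still carries the phenyl group, N5 links C7 and C8, and C8 still carries the cyanomethyl group.

What has to change? One bond breaks, C1-C8, and no bond forms between atoms that were apart. C1-C7 rises to a double bond, N5-C8 rises to a double bond and C7-N5 drops to a single bond.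

That leaves us with questions for the transition state. How long is C1-C8 there, how far has it gone, and do the other three bonds keep pace with it? Does either end of C1-C8 take up charge on the way?

We start with the bond that breaks: the path opens with a C1-C8 distance of 1.56 Å at the reactant end of the path and arrives at a C1-C8 distance of 2.16 Å at the transition state. Now we need a scale for the bonds: the charges are IAO charges and the bond orders are of Wiberg's kind, in the IAO basis, at B3LYP-D3(BJ)/def2-SVP. The transition state has a bond order of 0.54 for C1-C8 at the transition state, and C1-C8 has covered 48% of the way to its product bond order. The three bonds that change order stand at a bond order of 1.32 for C1-C7, a bond order of 1.38 for N5-C8 and a bond order of 1.46 for C7-N5.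

Now the two ends of the breaking bond. We meet C1 with a charge of -0.30 e at the reactant end of the path and C1 with a charge of -0.35 e at the transition state. Across the bond we meet C8 with a charge of 0.03 e at the reactant end of the path and C8 with a charge of 0.07 e at the transition state.

Where between reactant and product does this point lie? The saddle point is central. And how many stages does the path have? The path runs in one stage.

How high is the climb, and where does it end? Before we answer, a word on the energies: unless something else is named, an energy here is an electronic energy at ωB97M-V/def2-TZVP on geometries from B3LYP-D3(BJ)/def2-SVP in the gas phase, and a barrier is counted from the reactant at its lowest located minimum. For this step the calculation gives a barrier in electronic energy above the reactant at its lowest located minimum at ωB97M-V/def2-TZVP//B3LYP-D3(BJ)/def2-SVP in the gas phase that comes to 43.2 kcal/mol. The step closes with a reaction energy in electronic energy between the separate, relaxed molecules of the two sides at ωB97M-V/def2-TZVP//B3LYP-D3(BJ)/def2-SVP in the gas phase that comes to 5.0 kcal/mol.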